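`CC(=O)/[CH:7]=[N+:5](\C)[CH2-:9].CO[C:3](C)=[CH2:6]`

An acetyl group sits on C7 of the ylide and a methyl group on N5, and C9 is a methylene end; on the alkene, C3 bears a methoxy group and a methyl group, and C6 is a methylene end, in the reaction `CC(=O)/[CH:7]=[N+:5](\C)[CH2-:9].CO[C:3](C)=[CH2:6]>>CO[C@:3]1(C)[CH2:9][N:5](C)[C@H:7](C(C)=O)[CH2:6]1`. The step drawn here, read from left to right, is a 1,3-dipolar cycloaddition of an azomethine ylide to an alkene. In the ylide, N5 carries the formal positive charge and C9 the formal negative charge, and a double bond is drawn between C7 and N5. Two bonds form: C7-C6 joins the acetyl-bearing carbon of the ylide to the methylene end of the alkene, and C9-C3 joins the methylene end of the ylide to the methoxy-bearing carbon of the alkene. The double bond of the alkene, C6-C3, drops to a single bond, as does the C7-N5 double bond of the ylide. The product is a neutral five-membered ring of C3, C9, N5, C7 and C6, and C3 and C7 are its two stereocentres. The transition state is exo, with the methyl group on the alkene as reference group, and s-cis at the carbonyl group on C7. Every structure stays as optimised in the gas phase; a solvent model changes the energy alone; one level serves throughout, B3LYP-D3(BJ)/def2-SVP, and the energies are electronic; a barrier is counted from the separated molecules. From the gas phase to a conductor-like polarizable continuum model of toluene this step's barrier goes from 8.3 kcal/mol to 9.9 kcal/mol, and the shift is +1.6 kcal/mol. Taking the 168 counted steps of the class together, a median shift of +1.3 kcal/mol is found, and a span of +0.9 kcal/mol to +1.9 kcal/mol for eight of ten; this step is one of the counted; it lies within that span. For a further step that belongs to this class, the barrier in the gas phase plus 1.3 kcal/mol serves as the estimate of the one in the conductor-like model of toluene; that estimate has a margin of 0.6 kcal/mol, the farthest that the span runs from its median; what the margin covers is the shift's spread among the counted steps, not a model's error. This step's barrier by the rule is 8.3 kcal/mol plus 1.3 kcal/mol, which is 9.6 kcal/mol; in the conductor-like model of toluene the calculation finds 9.9 kcal/mol, and that leaves 0.3 kcal/mol, inside the margin; the barrier in the gas phase, left as it is, lies 1.6 kcal/mol from the value computed in the conductor-like model of toluene.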